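`CC[C:8]#[N+:9][S-:6].Fc1cc(F)cc([C:3]#[N:1])c1`

Let us start at C8, the one position that varies in this series. Four groups are tried there: ethyl, 1,3-dioxolan-2-yl, propyl and hydrogen. We put the ethyl member on the board as a full reaction: `CC[C:8]#[N+:9][S-:6].Fc1cc(F)cc([C:3]#[N:1])c1>>CC[c:8]1[n:9][s:6][c:3](-c2cc(F)cc(F)c2)[n:1]1`. The other three carbon-sulfur-nitrogen partners are `[S-][N+]#CC1OCCO1`, `CCCC#[N+][S-]` and `C#[N+][S-]`, and each of them meets the same nitrile, `N#Cc1cc(F)cc(F)c1`.

What do all four share? In each one, N9 carries a formal plus and S6 a formal minus, with S6 bonded to N9 and N9 triply bonded to C8. Two bonds form: C8-N1 and S6-C3. The product, here `CC[c:8]1[n:9][s:6][c:3](-c2cc(F)cc(F)c2)[n:1]1`, carries a five-membered ring. It runs C8, N9, S6, C3, N1. C8-N9 and N1-C3 are drawn as triple bonds on the left and as ring bonds on the right.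

What differs? C8 is itself a reacting atom, so the varied group sits directly on a bond-forming centre. The difluorophenyl ring on C3 stays the same throughout. Ethyl and propyl are open chains, each joined to C8 through a methylene carbon. The 1,3-dioxolan-2-yl group is joined through a ring carbon that bears two oxygens. The hydrogen member brings no carbon group at all. That gives us three kinds of member as drawn.

So the questions on the board are these. How high is each barrier, and which other quantity changes from member to member along with it?

What follows is electronic energy at ωB97M-V/def2-TZVP on geometries from B3LYP-D3(BJ)/def2-SVP in the gas phase, with each barrier counted from the separated molecules, wherever nothing else is named. We take the members in pairs. The barrier in electronic energy above the separated molecules at ωB97M-V/def2-TZVP//B3LYP-D3(BJ)/def2-SVP in the gas phase for the ethyl member, 5.7 kcal/mol, and that for the 1,3-dioxolan-2-yl member, 4.9 kcal/mol, are about the same. Turning to the other pair, the barrier in electronic energy above the separated molecules at ωB97M-V/def2-TZVP//B3LYP-D3(BJ)/def2-SVP in the gas phase for the hydrogen member, 8.2 kcal/mol, is higher than that for the propyl member, 6.5 kcal/mol. Across all four, the calculation finds a range of 3.3 kcal/mol between the lowest and the highest value of the barrier in electronic energy above the separated molecules at ωB97M-V/def2-TZVP//B3LYP-D3(BJ)/def2-SVP in the gas phase in the series.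

Now the reaction energies go on the board. In rising order of the reaction energy in electronic energy between the separate, relaxed molecules of the two sides at ωB97M-V/def2-TZVP//B3LYP-D3(BJ)/def2-SVP in the gas phase: the 1,3-dioxolan-2-yl member, -62.7 kcal/mol; the hydrogen member, -61.4 kcal/mol; the ethyl member, -58.6 kcal/mol, and the propyl member, -58.4 kcal/mol, about the same. Does the reaction energy go along with the barrier here? Among the four members, in two of the four pairs that differ in both, the lower barrier in electronic energy above the separated molecules at ωB97M-V/def2-TZVP//B3LYP-D3(BJ)/def2-SVP in the gas phase goes with the lower reaction energy between the separate, relaxed molecules of the two sides, in the other two with the higher: the two do not go one way together.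

We turn now to the transition states themselves. For this part, bond orders are Wiberg bond orders in the IAO basis and charges are IAO charges, at B3LYP-D3(BJ)/def2-SVP. Where on the path do they stand? The transition state is early in all four members.

How far have the two new bonds come? C8-N1 stands at 23% of its change in bond order at the transition state of the hydrogen member, and S6-C3 stands at 18% of its change in bond order. At the transition state of the hydrogen member, C8-N1 and S6-C3 are about equally far along. Among the carbon groups, at the transition state of the ethyl member, S6-C3 and C8-N1 are about equally far along, and S6-C3 and C8-N1 are about equally far along at the transition state of the propyl member. C8-N1 and S6-C3 are about equally far along at the transition state of the 1,3-dioxolan-2-yl member.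

What gap still separates S6 and C3 at the saddle point? The optimised structures have an S6-C3 distance of 2.75 Å at the transition state of the hydrogen member and an S6-C3 distance of 2.61 Å at the transition state of the ethyl member. The remaining pair has an S6-C3 distance of 2.59 Å at the transition state of the propyl member and an S6-C3 distance of 2.64 Å at the transition state of the 1,3-dioxolan-2-yl member.

Then the charges on the atoms that meet. What does C8, the carrier of the varied group, hold at the saddle point? In rising order of the charge on C8 at the transition state: the hydrogen member, 0.04 e; the 1,3-dioxolan-2-yl member, 0.16 e; the ethyl member, 0.21 e, and the propyl member, 0.21 e, about the same. And its new neighbour N1? In rising order of the charge on N1 at the transition state: the ethyl member, -0.29 e, and the 1,3-dioxolan-2-yl member, -0.28 e, and the propyl member, -0.28 e, about the same; the hydrogen member, -0.24 e.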